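Structures first, as on any route scheme: `FC(F)(F)/[CH:2]=[CH:6]/[CH:8]=[CH2:3].Fc1cccc(C[CH:5]=[O:4])c1>>Fc1cccc(C[C@H:5]2[CH2:3][CH:8]=[CH:6][C@@H:2](C(F)(F)F)[O:4]2)c1`. On the left, C2 carries the trifluoromethyl group and is double-bonded to C6, while C3 is a bare methylene end, double-bonded to C8. A single bond joins C6 and C8. On the other partner, C5 is the aldehyde carbon, double-bonded to O4, and a methylene links it to a phenyl ring with one fluorine on it. Both C2 and C5 carry a substituent; C3 and O4 carry none.

Two bonds form, C3-C5 and C2-O4, and the product is a six-membered ring with one oxygen in it, made of C2, C6, C8, C3, C5 and O4. C8-C6 rises to a double bond. C3-C8, C6-C2 and C5-O4 each drop to a single bond. The step drawn here, read from left to right, is a hetero-Diels-Alder reaction of a diene with a heterodienophile. At the transition state the reacting atoms form a ring of six atoms, with an endo shape.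

Before planning anything around this step, I want one number: how high is the barrier? That question opens others. From which starting point is it counted? How far does the number move when the method changes on the same structures? Where does the step end up?

For the bookkeeping, what follows is electronic energy at ωB97M-V/def2-TZVP on geometries from B3LYP-D3(BJ)/def2-SVP in the gas phase, with each barrier counted from the separated molecules, wherever nothing else is named. For this pair the calculation gives a 25.2 kcal/mol barrier above the separated molecules, in electronic energy at ωB97M-V/def2-TZVP//B3LYP-D3(BJ)/def2-SVP in the gas phase. In the flask I mix separate molecules, yet the path itself begins at a minimum, the complex of the two partners. Take that complex as the zero and the same saddle point carries a 29.6 kcal/mol barrier above the complex of the two partners, in electronic energy at ωB97M-V/def2-TZVP//B3LYP-D3(BJ)/def2-SVP in the gas phase.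

That makes two zeros for one saddle point. As for the gap between them, counted from the complex of the two partners the barrier in electronic energy at B3LYP-D3(BJ)/def2-SVP in the gas phase is 7.8 kcal/mol higher than counted from the separated molecules. Keep basis-set superposition in mind: with a double-zeta basis, partners that sit close use each other's basis functions, so the complex and the saddle point both come out a few kcal/mol too low relative to the separated molecules.

Now keep the structures as they are and change only the method. One set of structures, the saddle point and the minima on both sides as optimised at B3LYP-D3(BJ)/def2-SVP, gives a barrier in electronic energy above the separated molecules in the gas phase of 17.9 kcal/mol at B3LYP-D3(BJ)/def2-SVP, 29.8 kcal/mol at B3LYP/6-31G(d), 24.2 kcal/mol at B3LYP-D3(BJ)/def2-TZVP, 16.1 kcal/mol at PBE0-D3(BJ)/def2-SVP and 25.2 kcal/mol at ωB97M-V/def2-TZVP. Take the shifts one at a time. Going from B3LYP-D3(BJ)/def2-SVP to B3LYP/6-31G(d)//B3LYP-D3(BJ)/def2-SVP, in electronic energy in the gas phase, raises the barrier, counted from the separated molecules, by 11.9 kcal/mol. Next, going from B3LYP-D3(BJ)/def2-SVP to B3LYP-D3(BJ)/def2-TZVP//B3LYP-D3(BJ)/def2-SVP, in electronic energy in the gas phase, raises the barrier, counted from the separated molecules, by 6.3 kcal/mol. And going from B3LYP-D3(BJ)/def2-SVP to PBE0-D3(BJ)/def2-SVP//B3LYP-D3(BJ)/def2-SVP, in electronic energy in the gas phase, lowers the barrier, counted from the separated molecules, by 1.8 kcal/mol.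

Last come the solvents, which are the one thing here that a chemist picks by hand. The barrier, counted from the separated molecules, rises by 2.0 kcal/mol on the way from the gas phase into a conductor-like polarizable continuum model of acetonitrile, at B3LYP-D3(BJ)/def2-SVP, in electronic energy. With the second model, the barrier, counted from the separated molecules, rises by 2.0 kcal/mol on the way from the gas phase into the SMD (solvation model based on density) continuum model of acetonitrile, at B3LYP-D3(BJ)/def2-SVP, in electronic energy. Turning to the other solvent, the barrier, counted from the separated molecules, rises by 1.2 kcal/mol on the way from the gas phase into a conductor-like polarizable continuum model of toluene, at B3LYP-D3(BJ)/def2-SVP, in electronic energy. Its second model completes the set: the barrier, counted from the separated molecules, rises by 1.9 kcal/mol on the way from the gas phase into the SMD (solvation model based on density) continuum model of toluene, at B3LYP-D3(BJ)/def2-SVP, in electronic energy.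

Where does the step lead, once the ring is closed? The step has a reaction energy that comes to -16.7 kcal/mol between the minima at the two ends of the path, in electronic energy at B3LYP-D3(BJ)/def2-SVP in the gas phase. The calculation shows a reaction energy that comes to -20.0 kcal/mol between the minima at the two ends of the path, in electronic energy at ωB97M-V/def2-TZVP//B3LYP-D3(BJ)/def2-SVP in the gas phase.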